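`O=C[C:8]([CH:2]=[CH2:9])=[CH2:3].C[C:4](c1ccccc1)=[S:1]`

I start with the ring of six reacting atoms at the saddle point, C3, C8, C2, C9, S1 and C4, and I write the reaction down beside it: `O=C[C:8]([CH:2]=[CH2:9])=[CH2:3].C[C:4](c1ccccc1)=[S:1]>>C[C@:4]1(c2ccccc2)[CH2:3][C:8](C=O)=[CH:2][CH2:9][S:1]1`. As drawn, from left to right, this step is a hetero-Diels-Alder reaction of a diene with a thiocarbonyl compound.

Now I read the structures. C8 carries the formyl group. C8 is double-bonded to C3, a methylene end, and single-bonded to C2. C2 is double-bonded to C9, the other methylene end. In the second molecule, C4 carries a methyl group and a phenyl group and is double-bonded to S1.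

I draw the changes. C3-C4 forms. C9-S1 forms. C8-C2 rises to a double bond. C3-C8 drops to a single bond. C2-C9 drops to a single bond. C4-S1 drops to a single bond. The transition state is endo, with phenyl as the reference group.

The saddle point and the minima on both sides were optimised at B3LYP-D3(BJ)/def2-SVP. Every other level is a single point on those geometries. So I have two questions. How high is the barrier at each level? How far does each level stand from the geometry's own?

The setting, unless another is named: electronic energy, B3LYP-D3(BJ)/def2-SVP, the gas phase, with a barrier measured from the separated molecules. I begin at home, where the calculation has a 3.9 kcal/mol barrier in electronic energy above the separated molecules at B3LYP-D3(BJ)/def2-SVP in the gas phase. I take the first single point, and it comes to an 18.6 kcal/mol barrier in electronic energy above the separated molecules at B3LYP/def2-SVP//B3LYP-D3(BJ)/def2-SVP in the gas phase. I note it and go on. The second single point yields a 7.4 kcal/mol barrier in electronic energy above the separated molecules at M06-2X/6-31G(d)//B3LYP-D3(BJ)/def2-SVP in the gas phase. The third brings a 5.4 kcal/mol barrier in electronic energy above the separated molecules at PBE0-D3(BJ)/def2-TZVP//B3LYP-D3(BJ)/def2-SVP in the gas phase.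

Now the two sides of the reaction. What separates them at each level? I keep the same order. At home I find a reaction energy of -39.8 kcal/mol in electronic energy between the separate, relaxed molecules of the two sides at B3LYP-D3(BJ)/def2-SVP in the gas phase. The first single point yields a reaction energy of -28.1 kcal/mol in electronic energy between the separate, relaxed molecules of the two sides at B3LYP/def2-SVP//B3LYP-D3(BJ)/def2-SVP in the gas phase. The second has a reaction energy of -44.4 kcal/mol in electronic energy between the separate, relaxed molecules of the two sides at M06-2X/6-31G(d)//B3LYP-D3(BJ)/def2-SVP in the gas phase. The third brings a reaction energy of -45.7 kcal/mol in electronic energy between the separate, relaxed molecules of the two sides at PBE0-D3(BJ)/def2-TZVP//B3LYP-D3(BJ)/def2-SVP in the gas phase.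

I return to the barrier, and I want each shift against the geometry's own level. In electronic energy in the gas phase, the change from B3LYP-D3(BJ)/def2-SVP to B3LYP/def2-SVP//B3LYP-D3(BJ)/def2-SVP raises the barrier, counted from the separated molecules, by 14.7 kcal/mol. That one is settled, so I take the next. In electronic energy in the gas phase, the change from B3LYP-D3(BJ)/def2-SVP to M06-2X/6-31G(d)//B3LYP-D3(BJ)/def2-SVP raises the barrier, counted from the separated molecules, by 3.5 kcal/mol. One shift remains. In electronic energy in the gas phase, the change from B3LYP-D3(BJ)/def2-SVP to PBE0-D3(BJ)/def2-TZVP//B3LYP-D3(BJ)/def2-SVP raises the barrier, counted from the separated molecules, by 1.5 kcal/mol.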